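Notes for later: one step, forecast against calculation. The forecaster could see the drawn structures, the list of bonds that change, the level, the medium and the question asked. It could see no number from the calculation.

The step as drawn: `CO[C:3]1=[C:5](Cl)[CH2:8][C:6](=O)[O:1][CH2:2]1>>CO[C:3]([C:5](Cl)=[CH2:8])=[CH2:2].O=[C:6]=[O:1]`

As drawn, from left to right, this step is a retro-hetero-Diels-Alder loss of carbon dioxide from a 3,6-dihydro-2-pyranone to a diene.

Reading the reactant: the ring has six atoms, C3, C5, C8, C6, O1 and C2. C3 carries a methoxy group and is double-bonded to C5, which carries the chlorine. C6 is the carbonyl carbon and is bonded to the ring oxygen O1. C8 is the methylene between C5 and C6, and C2 is the methylene between O1 and C3. Two bonds break, C8-C6 and C2-O1. C8-C5 rises to a double bond, C3-C2 rises to a double bond, O1-C6 rises to a double bond, and C5-C3 drops to a single bond. That leaves a diene and carbon dioxide.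

The forecaster reasoned that the stability of carbon dioxide would make this loss easier than a comparable break in a purely hydrocarbon ring. It reasoned that positive character would build at C2 as C2-O1 stretched. It mistakenly thought that the oxygen on C3 should spread that character (C3 is the middle carbon of the allyl unit, so resonance shares the charge with C5, not with that oxygen), and it expected O1 to carry the negative side in the departing unit. Chlorine on C5 should do little for C8-C6. The forecaster expected C2-O1 to run ahead of C8-C6 at the transition state, with the carbon-oxygen distance clearly the greater of the two. Both bonds should be partway broken at that point, and the conjugation of the diene should be only partly developed. The forecaster judged that the transition state would lie about midway along the path. It expected the methoxy group and the ease of losing carbon dioxide to combine into a barrier well under that of the hydrocarbon case.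

Now the calculation. How high is the climb? Energies are given in enthalpy at ωB97M-V/def2-TZVP//B3LYP-D3(BJ)/def2-SVP in the gas phase, unless something else is named, and a barrier is counted from the minimum at the reactant end of the path. The barrier in enthalpy above the minimum at the reactant end of the path in the gas phase, always with the saddle point and the minima on both sides as optimised at B3LYP-D3(BJ)/def2-SVP, comes to 37.9 kcal/mol at B3LYP-D3(BJ)/def2-SVP, 37.1 kcal/mol at B3LYP/6-31G(d), 34.2 kcal/mol at B3LYP-D3(BJ)/def2-TZVP, 41.0 kcal/mol at ωB97X-D/6-311+G(d,p) and 43.2 kcal/mol at ωB97M-V/def2-TZVP. The blind forecast of 36.0 kcal/mol for the barrier in enthalpy above the minimum at the reactant end of the path at ωB97M-V/def2-TZVP//B3LYP-D3(BJ)/def2-SVP in the gas phase lies 7.2 kcal/mol under the calculated value.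

The step as a whole carries a reaction energy of -6.1 kcal/mol in enthalpy between the minima at the two ends of the path at ωB97M-V/def2-TZVP//B3LYP-D3(BJ)/def2-SVP in the gas phase. Now a solvent around the step. Going from the gas phase to the SMD (solvation model based on density) continuum model of acetonitrile at B3LYP-D3(BJ)/def2-SVP, in electronic energy, lowers the barrier, counted from the reactant at its lowest located minimum, by 3.9 kcal/mol. Going from the gas phase to the SMD (solvation model based on density) continuum model of toluene at B3LYP-D3(BJ)/def2-SVP, in electronic energy, lowers the barrier, counted from the reactant at its lowest located minimum, by 1.6 kcal/mol.

On to the saddle point itself, which has a single imaginary frequency of 504i cm-1. Of the stretching of the two breaking bonds in the imaginary mode, C8-C6 makes up 47%, and of the stretching of the two breaking bonds in the imaginary mode, C2-O1 makes up 53%.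

Take the carbon-carbon bond that breaks. The path starts with C8-C6 measuring 1.52 Å at the reactant end of the path and arrives at C8-C6 measuring 1.72 Å at the transition state. The forecast of 1.95 Å for C8-C6 is 0.23 Å longer than the calculated value.

Then the carbon-oxygen bond that breaks. Here the path starts with C2-O1 measuring 1.42 Å at the reactant end of the path and arrives at C2-O1 measuring 2.18 Å at the transition state. The forecast of 2.20 Å for C2-O1 is 0.02 Å longer than the calculated value and counts as a hit.

How far have the bonds come? By bond order is meant the Wiberg bond order in the IAO basis, by charge the IAO charge, at B3LYP-D3(BJ)/def2-SVP. The two breaking bonds show a C8-C6 bond order of 0.68 at the transition state and a C2-O1 bond order of 0.29. The three bonds on their way to double bonds show a C8-C5 bond order of 1.23, a C3-C2 bond order of 1.42 and an O1-C6 bond order of 1.48. The remaining bond shows a C5-C3 bond order of 1.31.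

On sequence, along the path C2-O1 changes before C8-C6, and along the path the bonds change in one stage. At the transition state, C8-C6 is less advanced than C2-O1. In terms of progress, C8-C6 has covered 29% of the way to its product bond order at the transition state, and C2-O1 has covered 69% of the way to its product bond order. The two breaking bonds have made 49% of their change in bond order on average, with a synchronicity of 0.59 at the transition state. The blind forecast that the transition state would be central holds: the transition state is central.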